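`COC(=O)C[N+:4](=[CH2:6])[O-:9].FC(F)(F)C[C:5]#[CH:2]`

The ring where the bonds change has five atoms, C6, N4, O9, C5 and C2, and it belongs to this step: `COC(=O)C[N+:4](=[CH2:6])[O-:9].FC(F)(F)C[C:5]#[CH:2]>>COC(=O)C[N:4]1[CH2:6][CH:2]=[C:5](CC(F)(F)F)[O:9]1`. The step drawn here, read from left to right, is a 1,3-dipolar cycloaddition of a nitrone to an alkyne.

Left side, two molecules. The nitrone `[CH2:6]=[N+:4]([O-:9])CC(=O)OC` brings three of the ring atoms: C6, N4 and O9. N4 has a formal plus charge and O9 a formal minus charge. C6 is a bare methylene end with two hydrogens, double-bonded to N4. N4 also bears a methylene group that leads on to a methyl ester. The alkyne `[CH:2]#[C:5]CC(F)(F)F` brings the other two ring atoms, C2 and C5, joined by a triple bond. C2 is the terminal carbon, with one hydrogen on it. C5 carries a trifluoroethyl group, a methylene with a trifluoromethyl group on it.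

Right side, one molecule: `COC(=O)C[N:4]1[CH2:6][CH:2]=[C:5](CC(F)(F)F)[O:9]1`, with no formal charge on N4 or O9. Two bonds are new. C6-C2 forms, joining the methylene end of the nitrone to the terminal carbon of the alkyne. O9-C5 forms, joining the oxygen to the carbon that bears the trifluoroethyl group. C6-N4 drops to a single bond. C2-C5 goes from triple to double, and it is the one double bond of the ring.

Geometries, harmonic frequencies and energies are all computed at B3LYP-D3(BJ)/def2-SVP in the gas phase; in this class two molecules become one; for both reaction energies the reactant side's energy is taken off the product side's: a difference between the separate, relaxed molecules of the two sides. In electronic energy the reaction energy is -57.2 kcal/mol, with zero-point energy -52.9 kcal/mol: this step's correction comes to +4.3 kcal/mol. Joining two molecules into one turns part of their free motion into vibrations; each vibration holds zero-point energy even at absolute zero, and the product side carries more of that energy. Whatever the class, over 22,029 computed steps in which two molecules become one, the largest with 28 non-hydrogen atoms, the corrections centre on a median of +4.5 kcal/mol, with four in five between +3.4 kcal/mol and +5.6 kcal/mol; for a similar step of a class not counted here: add 4.5 kcal/mol to its electronic reaction energy; margin 1.1 kcal/mol. That count is mostly of cycloadditions, though, and a whole class of any kind can lie outside its margin. In this class by itself 424 steps are counted: a median correction of +3.9 kcal/mol, with four in five from +3.3 kcal/mol to +4.3 kcal/mol; the step told here stands at the upper end of that range. To estimate the reaction energy with zero-point energy of a further step of this class, add 3.9 kcal/mol to its electronic reaction energy and allow 0.6 kcal/mol, that range's farthest reach from its median; both margins are on the correction between the two kinds of energy, neither on the level's own error. On this step the coarser rule gives -52.7 kcal/mol against -52.9 kcal/mol computed: 0.2 kcal/mol apart, inside the coarser rule's margin of 1.1 kcal/mol. By the class's rule the estimate is -57.2 kcal/mol plus 3.9 kcal/mol, or -53.3 kcal/mol: a gap of 0.4 kcal/mol to the computed -52.9 kcal/mol, inside that rule's margin of 0.6 kcal/mol; the nearer estimate is the coarser one.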